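The forecaster could see the structures, the bonds that change, the level and the medium. It could see no number of the calculation. The reaction as drawn is `C[S:8]Cc1ccccc1F.COC(=O)[CH2:6][Cl:4]>>COC(=O)[CH2:6][S@@+:8](C)Cc1ccccc1F.[Cl-:4]`. As drawn, from left to right, this step is a bimolecular alkylation of a sulfide by an alkyl halide to a sulfonium salt. Partner A is `C[S:8]Cc1ccccc1F`, which bears S8, and partner B is `COC(=O)[CH2:6][Cl:4]`, which bears Cl4 and C6.

The drawn structures supply the following. S8 in partner A carries a methyl group and a benzyl group, and the ring of that benzyl group bears fluorine on the carbon next to the one holding the methylene group. In partner B, C6 bears two hydrogens and stands between the ester carbonyl carbon and Cl4. S8-C6 forms and C6-Cl4 breaks in the same step. Both reactants are neutral as drawn. One product carries a positive formal charge on S8, and the other is the chloride anion. S8 in that cation bears three different carbon groups and is drawn as a stereocentre.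

The forecaster pictured S8 attacking C6 from the side opposite Cl4. It reasoned that two neutral partners should give an ion pair. It expected a polar continuum to stabilise the developing charges at the transition state. The forecaster thought that the ester carbonyl next to C6 should activate this carbon toward displacement. It expected the fluorinated ring to reduce the nucleophilicity of sulfur slightly. The forecaster judged that a sulfide should remain an effective soft nucleophile toward such a carbon. The forecaster inferred a barrier in free energy from these points and counted the cost of bringing two molecules together into it. For the geometry, the forecaster reasoned that sulfur and chlorine both form long bonds. It expected both partial bonds to be stretched beyond their equilibrium values. The forecaster argued that charge separation should push the transition state toward the product side. It expected the ester to keep the transition state from being strongly late. The forecaster concluded that the saddle point should be central and gave the forming S8-C6 and the breaking C6-Cl4 a length each.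

The geometry of the calculation comes next. The path runs in one stage. The three atoms in play span an angle S8-C6-Cl4 of 174° at the transition state. The bond to chlorine has C6-Cl4 at 1.82 Å at the reactant end of the path, and the optimised saddle point has C6-Cl4 at 2.36 Å at the transition state. The forecast of 2.40 Å for C6-Cl4 came out 0.04 Å too long, which counts as a hit. The new bond has S8-C6 at 1.82 Å at the product end of the path, and the saddle point carries S8-C6 at 2.44 Å at the transition state. The forecast of 2.35 Å for S8-C6 came out 0.09 Å too short, which counts as a hit.

Bond orders give a second measure of the same structure, and bond orders are Wiberg bond orders in the IAO basis and charges are IAO charges, at B3LYP-D3(BJ)/ma-def2-SVP (with p functions on hydrogen). The calculation assigns a bond order of 0.41 for S8-C6 at the transition state and a bond order of 0.42 for C6-Cl4. S8-C6 has covered 41% of the way to its product bond order, and C6-Cl4 has covered 57% of the way to its product bond order. At the transition state, C6-Cl4 is further along than S8-C6. On average the two forming and breaking bonds stand at 49% of their change in bond order at the transition state. As for the position of the saddle point along the path, the blind forecast that the transition state would be central holds: the saddle point is central.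

Energies enter with the cost of reaching this geometry. For all of them, the level is ωB97M-V/def2-TZVP//B3LYP-D3(BJ)/ma-def2-SVP (with p functions on hydrogen) in a conductor-like polarizable continuum model of acetonitrile and the energies are given in free energy (harmonic, 1 M), unless something else is named; a barrier is counted from the separated molecules; the geometries were optimised in that medium too. The electronic distortion energy of partner A at B3LYP-D3(BJ)/ma-def2-SVP (with p functions on hydrogen) in a conductor-like polarizable continuum model of acetonitrile, 0.7 kcal/mol, is smaller than that of partner B, 27.7 kcal/mol. The 0.7 kcal/mol of electronic energy to distort partner A, the 27.7 kcal/mol of electronic energy to distort partner B and the electronic interaction energy of -18.4 kcal/mol between them add up to the barrier of 10.0 kcal/mol in electronic energy above the separated molecules at B3LYP-D3(BJ)/ma-def2-SVP (with p functions on hydrogen) in a conductor-like polarizable continuum model of acetonitrile. The balance of the whole step is a reaction energy of 7.1 kcal/mol in free energy (harmonic, 1 M) between the separate, relaxed molecules of the two sides at ωB97M-V/def2-TZVP//B3LYP-D3(BJ)/ma-def2-SVP (with p functions on hydrogen) in a conductor-like polarizable continuum model of acetonitrile. The height of the climb in free energy remains as the last question. With the saddle point and the minima on both sides kept as optimised at B3LYP-D3(BJ)/ma-def2-SVP (with p functions on hydrogen), the barrier in free energy (harmonic, 1 M) above the separated molecules in a conductor-like polarizable continuum model of acetonitrile comes to 20.6 kcal/mol at B3LYP-D3(BJ)/ma-def2-SVP (with p functions on hydrogen), 22.7 kcal/mol at B3LYP-D3(BJ)/def2-TZVP, 31.0 kcal/mol at M06-2X/def2-TZVP, 31.3 kcal/mol at ωB97X-D/def2-TZVP and 30.6 kcal/mol at ωB97M-V/def2-TZVP. The blind forecast of 21.0 kcal/mol for the barrier in free energy (harmonic, 1 M) above the separated molecules at ωB97M-V/def2-TZVP//B3LYP-D3(BJ)/ma-def2-SVP (with p functions on hydrogen) in a conductor-like polarizable continuum model of acetonitrile came out 9.6 kcal/mol too low.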